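`C=C/[CH:3]=[N+:1](/C)[O-:4].FC(F)C[C:5]#[CH:9]`

Bonds to make: C3 and O4 of `C=C/[CH:3]=[N+:1](/C)[O-:4]` each have to pick up one end of C5-C9, the triple bond of `FC(F)C[C:5]#[CH:9]`. As drawn, two bonds form and none breaks outright, while C3-N1 drops to a single bond and C5-C9 to a double bond. Reading the first molecule: C3 carries a vinyl group and a hydrogen and is double-bonded to N1. N1 carries a methyl group and O4, with the formal plus charge on N1 and the formal minus charge on O4. Reading the second molecule: C5 is joined to a methylene, and that methylene to a carbon with two fluorines. C9 carries a hydrogen. Neither the side chain nor the vinyl group has a bond change as drawn.

The two ends of the triple bond differ, and there are two ways to line the molecules up. One way joins C3 to C9 and O4 to C5: `C=C/[CH:3]=[N+:1](/C)[O-:4].FC(F)C[C:5]#[CH:9]>>C=C[C@@H:3]1[N:1](C)[O:4][C:5](CC(F)F)=[CH:9]1`. The substituted carbon ends up on oxygen, and the product is `C=C[C@H]1C=C(CC(F)F)ON1C`. Name for my notes: the substituted carbon at oxygen path. The other way swaps the partners: `C=C/[CH:3]=[N+:1](/C)[O-:4].FC(F)C[C:5]#[CH:9]>>C=C[C@H:3]1[N:1](C)[O:4][CH:9]=[C:5]1CC(F)F`. Here the new bonds are C3-C5 and O4-C9, the product is `C=C[C@@H:3]1[C:5](CC(F)F)=[CH:9][O:4][N:1]1C`, and the side chain sits on the ring carbon joined to C3. Name: the substituted carbon at carbon path.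

Common ground: each product has a ring of five atoms, namely C3, N1, O4, C5 and C9, with the vinyl group on C3 and the methyl group on N1. The formal charges are gone in both, and N1 has three single bonds. C3 goes from three neighbours to four. The difference lies in which end of the triple bond meets which atom.

Bookkeeping for later: by bond order is meant the Wiberg bond order in the IAO basis, by charge the IAO charge, at B3LYP-D3(BJ)/def2-SVP. Open points. How long are the new bonds in each transition state, and how far have they come? How high is each barrier, and which path has the lower one? Where does the charge sit in each structure?

In both transition states the reacting atoms form a ring of five atoms. Geometry next. The optimised structure of one path has 2.15 Å for C3-C9 and 2.10 Å for O4-C5 at the transition state of the substituted carbon at oxygen path. The rival structure comes out with 2.23 Å for C3-C5 and 1.98 Å for O4-C9 at the transition state of the substituted carbon at carbon path. How do the two new bonds of that second structure stand against each other? At the transition state of the substituted carbon at carbon path, O4-C9 and C3-C5 are about equally far along. And where do the two saddle points stand on their paths? The transition state is early in both paths.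

Note to self before any energy: energies are given in electronic energy at ωB97M-V/def2-TZVP//B3LYP-D3(BJ)/def2-SVP in the gas phase and a barrier is counted from the separated molecules, unless something else is named. Now the barriers, each path with its own. In the calculation, from the substituted carbon at oxygen path to the substituted carbon at carbon path the barrier in electronic energy above the separated molecules at ωB97M-V/def2-TZVP//B3LYP-D3(BJ)/def2-SVP in the gas phase goes up by 1.5 kcal/mol, from 11.9 kcal/mol to 13.4 kcal/mol. The substituted carbon at oxygen path is favoured over the substituted carbon at carbon path, of the paths computed. And the two products? The reaction energy in electronic energy between the separate, relaxed molecules of the two sides at ωB97M-V/def2-TZVP//B3LYP-D3(BJ)/def2-SVP in the gas phase on the substituted carbon at oxygen path, -47.5 kcal/mol, is lower than that on the substituted carbon at carbon path, -45.9 kcal/mol. Second look at the barriers, from the geometry level: the barrier in electronic energy above the separated molecules at B3LYP-D3(BJ)/def2-SVP in the gas phase on the substituted carbon at carbon path, 8.8 kcal/mol, is higher than that on the substituted carbon at oxygen path, 7.3 kcal/mol.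

Now the two transition states side by side, atom by atom. Start at C3, which takes a new bond on both paths: the charge on C3 at the transition state of the substituted carbon at oxygen path, -0.02 e, and that at the transition state of the substituted carbon at carbon path, -0.03 e, are about the same. O4 also takes a new bond on both paths, and the charge on O4 at the transition state of the substituted carbon at carbon path, -0.40 e, is more positive than that at the transition state of the substituted carbon at oxygen path, -0.45 e. Next, the two carbons of the triple bond, where C5 carries the side chain and C9 a hydrogen. The substituted carbon at oxygen path shows a charge of -0.26 e on C9 at the transition state of the substituted carbon at oxygen path and a charge of 0.03 e on C5. The substituted carbon at carbon path shows a charge of -0.11 e on C5 at the transition state of the substituted carbon at carbon path and a charge of -0.14 e on C9. Does the charge on O4 go along with the barrier here? In this pair the lower barrier in electronic energy above the separated molecules at ωB97M-V/def2-TZVP//B3LYP-D3(BJ)/def2-SVP in the gas phase goes with the more negative charge on O4 at the transition state.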